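What does this step do to its molecule, and how far apart do its two sides come out?

Start with the drawing, `FC(F)/[N:7]=[CH:2]/[CH:5]=[CH:6]\[O:8][SiH3:3]>>FC(F)[N:7](/[CH:2]=[CH:5]\[CH:6]=[O:8])[SiH3:3]`: on the left, the silyl group Si3 sits on O8, and the difluoromethyl group sits on N7.

As drawn, from left to right, this step is a 1,5-shift of a silyl group from oxygen to nitrogen.

The reactant is one open chain running from N7 through C2, C5 and C6 to O8, an imine at the nitrogen end and a silyl enol ether at the oxygen end. The product is an aldehyde at C6 and a silyl enamine at N7, whose nitrogen bears both the silyl group and the difluoromethyl group. One new bond stands on the product side, N7-Si3, and one is gone, O8-Si3. Along the chain, N7-C2 drops to a single bond, C2-C5 rises to a double bond, C5-C6 drops to a single bond, and C6-O8 rises to a double bond.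

Geometries, harmonic frequencies and energies are all computed at B3LYP-D3(BJ)/def2-SVP in the gas phase; for both reaction energies the reactant side's energy is taken off the product side's: a difference between the reactant and the product, each at its lowest located minimum; throughout this class one molecule becomes another.

For this step the calculation gives a reaction energy of -1.3 kcal/mol in electronic energy and of -1.0 kcal/mol with zero-point energy: its correction is +0.3 kcal/mol.

Every vibration keeps some energy even at absolute zero, its zero-point energy; as many molecules leave as entered, and what changes is how stiff the vibrations are.

Leaving the class aside and counting all 14,077 computed steps in which one molecule becomes another, none larger than 26 non-hydrogen atoms, around a median of 0.0 kcal/mol, four in five of the corrections lie from -0.9 kcal/mol to +1.8 kcal/mol; without a class to go by, the estimate is the electronic reaction energy itself, give or take 1.8 kcal/mol.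

Counting this class alone, 66 steps give a median correction of +0.7 kcal/mol, four in five between +0.3 kcal/mol and +1.0 kcal/mol; this step's own correction lies at the lower end of that range.

The finer rule puts the reaction energy with zero-point energy of a further step of the class at its electronic reaction energy plus 0.7 kcal/mol, margin 0.4 kcal/mol, that range's farthest reach from its median; what the margin covers is the correction's spread, not the error of a reaction energy.

Worked on this step, the rule by the count of molecules keeps -1.3 kcal/mol; computed: -1.0 kcal/mol; 0.3 kcal/mol apart, inside the count's margin of 1.8 kcal/mol.

The class's rule yields -1.3 kcal/mol plus 0.7 kcal/mol, that is -0.6 kcal/mol, and leaves 0.4 kcal/mol to the computed -1.0 kcal/mol: inside the class's margin of 0.4 kcal/mol; here the coarser rule comes nearer.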